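Start with the drawn structures. The methyl member is `C/[C:1]([OH:4])=[C:6](\O)[C:8](N)=O` and the hydrogen member is `N[C:8](=O)/[C:6](O)=[CH:1]\[OH:4]`. In both, C1 carries the hydroxyl oxygen O4 and is double-bonded to C6. C6 carries a second hydroxyl group and the amide carbon C8. The one thing that varies is the remaining group on C1, methyl or hydrogen, and it sits directly on an atom that gives up a bond.

The products say what has to happen. Written out for the methyl member, the step is `C/[C:1]([OH:4])=[C:6](\O)[C:8](N)=O>>C[C:1]#[C:6]O.N[C:8](=O)[OH:4]`. C1-O4 breaks, C6-C8 breaks, and C8-O4 forms. That leaves a hydroxy alkyne on one side and carbamic acid on the other. The reacting atoms C1, C6, C8 and O4 make up a ring of four atoms at the transition state.

What would the methyl group do here? The forecaster reasoned that the methyl group would stay clear of the oxygen transfer and that its effect would be electronic. It reasoned that C1 would give up electron density to the departing oxygen while becoming an alkyne carbon, and that a methyl group should support such a centre by donation. The forecaster thought that the methyl group would also stabilise the double bond of the reactant, which should cancel part of the gain. The methyl member was expected to need the smaller climb, with only a slight gap between the two.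

A word on conventions comes next: what follows is electronic energy at B3LYP-D3/TZVP in the gas phase wherever nothing else is named, with each barrier counted from the reactant as the data set optimised it on its own. The energies are the RGD1 data set's own, at B3LYP-D3/TZVP; the set assigned each saddle point to its reaction with a trained classifier and reports no path followed from any of them at a DFT level; bond orders and charges are ours, at B3LYP-D3(BJ)/def2-SVP on the data set's geometries. For the two climbs the calculation gives this result: the barrier in electronic energy at B3LYP-D3/TZVP in the gas phase (above the reactant as the data set optimised it on its own) of the methyl member lies 2.0 kcal/mol below that of the hydrogen member. On which member sits where: the blind forecast that the methyl member would have the lower barrier holds: the barrier in electronic energy at B3LYP-D3/TZVP in the gas phase (above the reactant as the data set optimised it on its own) for the methyl member, 95.5 kcal/mol, is lower than that for the hydrogen member, 97.5 kcal/mol. On the size of the gap: the blind forecast of 2.0 kcal/mol for the gap by which the methyl member would lie below the other, both barriers taken in electronic energy at B3LYP-D3/TZVP in the gas phase (above the reactant as the data set optimised it on its own), came out exactly right, which counts as a hit.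

Now the two saddle points, bond by bond. The varied group stands on C1. The bond to ask about at that atom is C1-O4, and the calculation finds that C1-O4 at the transition state of the hydrogen member, 2.05 Å, is shorter than that bond at the transition state of the methyl member, 2.13 Å. Next comes the carbon-carbon bond to the amide carbon, where C6-C8 at the transition state of the methyl member, 1.68 Å, is shorter than C8-C6 at the transition state of the hydrogen member, 1.75 Å. For the rest, the two members are about the same in the C8-O4 distance and the mean share of their change in bond order that the three forming and breaking bonds have made, all at the transition state.

To say how far each bond has changed a definition is needed: bond orders are Wiberg bond orders in the IAO basis, at B3LYP-D3(BJ)/def2-SVP on the data set's geometries. Within the methyl member, at the transition state of the methyl member, C1-O4 is further along than C6-C8, and at the transition state of the methyl member, C6-C8 is less advanced than C8-O4. Within the hydrogen member, C1-O4 is further along than C8-C6 at the transition state of the hydrogen member, and at the transition state of the hydrogen member, C8-C6 is less advanced than C8-O4. On how evenly the bonds change, the synchronicity at the transition state of the hydrogen member, 0.87, is larger than that at the transition state of the methyl member, 0.80. As for the product side, the reaction energy in electronic energy at B3LYP-D3/TZVP in the gas phase (between the molecules of the two sides, each as the data set optimised it on its own) for the methyl member, 52.0 kcal/mol, is higher than that for the hydrogen member, 49.2 kcal/mol.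

Which distance at the transition state goes with the barrier in this pair?

In this pair the lower barrier in electronic energy at B3LYP-D3/TZVP in the gas phase goes with the longer C1-O4 distance at the transition state.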